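`C[Si](C)(C)[C:2]1=[C:6](C)[CH2:3][C:9](=[O:4])[CH2:5]1>>C[Si](C)(C)[C:2]([C:6](C)=[CH2:3])=[CH2:5].[C-:9]#[O+:4]`

`C[C:6]1=[C:2](c2ncco2)[CH2:5][C:9](=[O:4])[CH2:3]1>>C[C:6]([C:2](c1ncco1)=[CH2:5])=[CH2:3].[C-:9]#[O+:4]`

Taken from left to right as drawn, the one reaction is a cheletropic loss of carbon monoxide from a cyclic ketone to a diene and so is the other.

The single change between the two structures is the group on C2: a trimethylsilyl group, bonded through silicon, in the trimethylsilyl member, and an oxazol-2-yl ring, bonded through its ring carbon between oxygen and nitrogen, in the oxazol-2-yl member. Left-hand side of each member: one molecule, a five-membered cyclic ketone with one carbon-carbon double bond in the ring. Right-hand side: two molecules, an open-chain diene and carbon monoxide. The bond changes are the same for both members. C5-C9 and C3-C9 break, and C9 and O4 make up the carbon monoxide, with C9-O4 drawn double on the left and triple on the right. C2-C6 drops to a single bond. C5-C2 rises to a double bond, and C6-C3 rises to a double bond. The varied group sits directly on C2 on both sides, an atom whose bonds change. On the left, C2 is a ring carbon of the double bond, and C5 links it to C9. On the right, C2 is an inner carbon of the diene, with C5 as its methylene end.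

Two reaction energies within 1.0 kcal/mol of each other are too close to call; otherwise the more negative one is named as the lower; only the level changes; the reaction energies stay electronic and in the gas phase; for both members the reaction energy is taken between the separate, relaxed molecules of the two sides, right-hand side less left-hand side; the same structures, those optimised at B3LYP-D3(BJ)/def2-SVP, are used at both levels.

The trimethylsilyl member's reaction energy at B3LYP-D3(BJ)/def2-SVP amounts to 33.7 kcal/mol, the oxazol-2-yl member's to 35.8 kcal/mol, so that the trimethylsilyl member lies 2.1 kcal/mol lower.

At ωB97M-V/def2-TZVP, 27.7 kcal/mol is computed as the reaction energy of the trimethylsilyl member, 29.1 kcal/mol as that of the oxazol-2-yl member: the trimethylsilyl member is lower in reaction energy by 1.4 kcal/mol.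

On paper, the oxazol-2-yl member's reaction forwards and the trimethylsilyl member's backwards add up to an exchange, whose energy is the oxazol-2-yl member's reaction energy less the trimethylsilyl member's.

The shifts from B3LYP-D3(BJ)/def2-SVP to ωB97M-V/def2-TZVP are -6.0 kcal/mol (the trimethylsilyl member) and -6.7 kcal/mol (the oxazol-2-yl member): the difference goes from +2.1 kcal/mol to +1.4 kcal/mol, a change of 0.7 kcal/mol.

For this class the count runs over 320 pairs, which draw on 264 reactions: the median shift of a reaction energy is 4.5 kcal/mol in size, the median change of a difference 0.5 kcal/mol; eight in ten differences change by 1.1 kcal/mol or less; for the 192 pairs that can be ranked at B3LYP-D3(BJ)/def2-SVP, the ranking at ωB97M-V/def2-TZVP is the same in 148, reversed in none and too close to call in 44; this pair was itself counted.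

For a pair of the class that was not counted, no correction is applied: the difference at B3LYP-D3(BJ)/def2-SVP is taken over at ωB97M-V/def2-TZVP, and eight times out of ten that misses by 1.1 kcal/mol or less; the lower member stays the lower in 148 of 192 pairs that can be ranked; the 0.5 kcal/mol of a difference compares with 4.5 kcal/mol for a reaction energy on its own: at least double; the accuracy of either level is not what these counts test.

Carried over unchanged, this pair's difference would be off by 0.7 kcal/mol, within the 1.1 kcal/mol allowed; the ranking is the same both times: the trimethylsilyl member lies lower at B3LYP-D3(BJ)/def2-SVP and at ωB97M-V/def2-TZVP.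

How often such an estimate holds was counted on some computed cases of the class; for further cases it may hold less often.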